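First, what does the drawing actually show? `CO[c:9]1[cH:8][cH:6]o[cH:3]1.Fc1cccc(C[CH:1]=[O:5])c1>>CO[C:9]1=[CH:8][C@@H:6]2O[C@H:3]1[C@H:1](Cc1cccc(F)c1)[O:5]2` In the furan ring, C3 and C6 both flank the ring oxygen. C9 carries the methoxy group and stands between C3 and C8. C1 is the aldehyde carbon, O5 is its oxygen, and a methylene links C1 to a fluorinated benzene ring. The step drawn here, read from left to right, is a hetero-Diels-Alder reaction of a diene with a heterodienophile. Two bonds form, C3-C1 and C6-O5. C1-O5 drops to a single bond, and C9-C8 rises to a double bond. The reacting atoms C3, C9, C8, C6, O5 and C1 form a ring of six atoms in the endo transition state.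

What would one predict from this alone? From the structures one would expect a demanding climb. The forecaster reasoned that the furan ring would have to give up its special stabilisation. The forecaster argued that a carbonyl would be a poorer partner than an alkene because the carbon-oxygen double bond would be costly to give up. The forecaster expected the two new single bonds to repay those losses only thinly, leaving the product about level with the reactants or slightly above them.

How high is the saddle point? Before any number, its kind must be settled. The setting, unless another is named: electronic energy, ωB97M-V/def2-TZVP//B3LYP-D3(BJ)/def2-SVP, the gas phase, with a barrier measured from the separated molecules. The calculation answers with a 17.8 kcal/mol barrier in electronic energy above the separated molecules at ωB97M-V/def2-TZVP//B3LYP-D3(BJ)/def2-SVP in the gas phase. The blind forecast of 31.0 kcal/mol for the barrier in electronic energy above the separated molecules at ωB97M-V/def2-TZVP//B3LYP-D3(BJ)/def2-SVP in the gas phase came out 13.2 kcal/mol too high.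

Is that the figure to quote? Zero-point energy is the vibrational energy that a molecule keeps even in its lowest state. With that term included comes a 19.8 kcal/mol barrier in electronic energy with zero-point energy above the separated molecules at ωB97M-V/def2-TZVP//B3LYP-D3(BJ)/def2-SVP in the gas phase. Enthalpy brings an 18.9 kcal/mol barrier in enthalpy above the separated molecules at ωB97M-V/def2-TZVP//B3LYP-D3(BJ)/def2-SVP in the gas phase. Passing to free energy yields a 34.4 kcal/mol barrier in free energy (harmonic, 1 atm) above the separated molecules at ωB97M-V/def2-TZVP//B3LYP-D3(BJ)/def2-SVP in the gas phase, and the treatment of the low modes yields a 34.7 kcal/mol barrier in free energy (low modes after Grimme, 1 atm) above the separated molecules at ωB97M-V/def2-TZVP//B3LYP-D3(BJ)/def2-SVP in the gas phase. Changing the standard state gives a 32.5 kcal/mol barrier in free energy (harmonic, 1 M) above the separated molecules at ωB97M-V/def2-TZVP//B3LYP-D3(BJ)/def2-SVP in the gas phase and a 32.8 kcal/mol barrier in free energy (low modes after Grimme, 1 M) above the separated molecules at ωB97M-V/def2-TZVP//B3LYP-D3(BJ)/def2-SVP in the gas phase.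

Does the choice of method matter? One set of structures, the saddle point and the minima on both sides as optimised at B3LYP-D3(BJ)/def2-SVP, gives a barrier in electronic energy above the separated molecules in the gas phase of 15.2 kcal/mol at B3LYP-D3(BJ)/def2-SVP, 14.1 kcal/mol at B3LYP-D3(BJ)/6-31G(d), 19.4 kcal/mol at M06-2X/def2-TZVP, 16.2 kcal/mol at ωB97X-D/def2-SVP and 17.8 kcal/mol at ωB97M-V/def2-TZVP. How far does each of two methods move from the one behind the geometry? Set against B3LYP-D3(BJ)/def2-SVP, B3LYP-D3(BJ)/6-31G(d)//B3LYP-D3(BJ)/def2-SVP lowers the barrier, counted from the separated molecules, by 1.1 kcal/mol; both barriers are in electronic energy in the gas phase. Set against B3LYP-D3(BJ)/def2-SVP, M06-2X/def2-TZVP//B3LYP-D3(BJ)/def2-SVP raises the barrier, counted from the separated molecules, by 4.2 kcal/mol; both barriers are in electronic energy in the gas phase.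

And the medium? The barrier, counted from the separated molecules, moves by 0.1 kcal/mol on the way from the gas phase into a conductor-like polarizable continuum model of toluene, at B3LYP-D3(BJ)/def2-SVP, in electronic energy: the two values count as about the same; the barrier, counted from the separated molecules, moves by 0.4 kcal/mol on the way from the gas phase into the SMD (solvation model based on density) continuum model of toluene, at B3LYP-D3(BJ)/def2-SVP, in electronic energy: the two values count as about the same. The other solvent gets both models too. The barrier, counted from the separated molecules, moves by 0.2 kcal/mol on the way from the gas phase into a conductor-like polarizable continuum model of acetonitrile, at B3LYP-D3(BJ)/def2-SVP, in electronic energy: the two values count as about the same; the barrier, counted from the separated molecules, moves by 0.1 kcal/mol on the way from the gas phase into the SMD (solvation model based on density) continuum model of acetonitrile, at B3LYP-D3(BJ)/def2-SVP, in electronic energy: the two values count as about the same.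

Where does the step lead? The path closes with a reaction energy of -1.9 kcal/mol in electronic energy between the minima at the two ends of the path at ωB97M-V/def2-TZVP//B3LYP-D3(BJ)/def2-SVP in the gas phase. Beside it stands a reaction energy of 4.5 kcal/mol in electronic energy between the minima at the two ends of the path at B3LYP-D3(BJ)/def2-SVP in the gas phase. Then comes a reaction energy of -6.4 kcal/mol in electronic energy between the separate, relaxed molecules of the two sides at ωB97M-V/def2-TZVP//B3LYP-D3(BJ)/def2-SVP in the gas phase. The blind forecast of 2.0 kcal/mol for the reaction energy in electronic energy between the separate, relaxed molecules of the two sides at ωB97M-V/def2-TZVP//B3LYP-D3(BJ)/def2-SVP in the gas phase came out 8.4 kcal/mol too high.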